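`COC(=O)[C:2]1=[C:1](OC(F)(F)F)[C@H:7]2O[C@@H:8]1[CH:9]=[CH:4]2`

The trifluoromethoxy group sits on C1 and the ester group on C2, and these two carbons share a double bond. C1 is joined to the bridgehead C7 and C2 to the bridgehead C8. An oxygen atom links C7 and C8 as a third bridge, beside the bridge of C1 and C2 and the bridge of C4 and C9. C4 is bonded to C7, C9 is bonded to C8, and these two alkene carbons carry only hydrogen. As drawn, the reaction is `COC(=O)[C:2]1=[C:1](OC(F)(F)F)[C@H:7]2O[C@@H:8]1[CH:9]=[CH:4]2>>COC(=O)[c:2]1[c:1](OC(F)(F)F)[cH:7]o[cH:8]1.[CH:4]#[CH:9]`. The step drawn here, read from left to right, is a retro-Diels-Alder loss of an alkyne from a 7-oxanorbornadiene to a furan. Two bonds break, C7-C4 and C8-C9. C4 and C9 leave as the alkyne, while the oxygen bridge, C7, C8, C1 and C2 remain as the furan.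

The forecaster reasoned that forming the furan ring would make this direction the natural one and that the barrier would be lower than for an all-carbon analogue. It thought the trifluoromethoxy oxygen on C1 could push electron density toward C7. The ester-bearing C2 next to C8 should withdraw electron density. It expected C7-C4 to lengthen ahead of C8-C9. The forecaster judged that the transition state should sit midway since the furan would develop only as both bonds loosen. It expected one continuous stage with both bonds stretching in concert.

Now the path itself. What follows is electronic energy at B3LYP-D3(BJ)/def2-SVP in the gas phase wherever nothing else is named, with each barrier counted from the minimum at the reactant end of the path. In addition, charges are IAO charges and bond orders are Wiberg bond orders in the IAO basis. The two bonds to watch are C7-C4 and C8-C9: 4% into the stretch of the path in which the bonds change, the electronic energy at B3LYP-D3(BJ)/def2-SVP in the gas phase stands at 6.7 kcal/mol above the minimum at the reactant end of the path; C7-C4 is 1.71 Å long (bond order 0.88), C8-C9 is 1.63 Å long (0.92). Where does the transition state lie? The transition state comes at 53% of the stretch of the path in which the bonds change. The calculation gives a 38.7 kcal/mol barrier in electronic energy above the minimum at the reactant end of the path at B3LYP-D3(BJ)/def2-SVP in the gas phase. Beside it stands a 43.2 kcal/mol barrier in electronic energy above the minimum at the reactant end of the path at ωB97M-V/def2-TZVP//B3LYP-D3(BJ)/def2-SVP in the gas phase. On the height of this saddle point, the blind forecast of 32.0 kcal/mol for the barrier in electronic energy above the minimum at the reactant end of the path at B3LYP-D3(BJ)/def2-SVP in the gas phase lies 6.7 kcal/mol under the calculated value. The blind forecast that the transition state would be central does not hold: judged by how far the bond changes have come, the transition state is late. For the two breaking bonds, C7-C4 is half changed at 43% of the stretch of the path in which the bonds change, and C8-C9 is half changed at 48% of that stretch. As to the sequence, the blind forecast that C7-C4 would change before C8-C9 along the path stays open: the calculation does not settle it. The forecast that the path would run in one stage holds: the path runs in one stage. Beyond the transition state, the same two bonds C7-C4 and C8-C9 are in view: 74% into the stretch of the path in which the bonds change, the electronic energy at B3LYP-D3(BJ)/def2-SVP in the gas phase stands at 33.3 kcal/mol above the minimum at the reactant end of the path; C7-C4 is 2.42 Å long (bond order 0.14), C8-C9 is 2.33 Å long (0.17). The point at 74% of that stretch is not the path's end: its energy stands 19.9 kcal/mol above the minimum at the product end of the path. The step as a whole carries a reaction energy of 13.4 kcal/mol in electronic energy between the minima at the two ends of the path at B3LYP-D3(BJ)/def2-SVP in the gas phase.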